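Which bonds, named by their atom labels, have to be made and broken in `C/N=[CH:8]/N.C[C:9](C)(C)[CH:3]=O>>C[CH:9](C)C.C/N=[C:8](/N)[CH:3]=O`? What changes in this step is this: a carbon-carbon bond forms, a carbon-hydrogen bond forms, a carbon-carbon bond breaks and a carbon-hydrogen bond breaks; the class of this step holds steps that start from two molecules, taken from a public data set and computed anew, that share one pattern of such changes with it. For the class it counts which bonds change and which of them share an atom, nothing else in the molecules; no member has more than 10 non-hydrogen atoms.

Here is the answer by label: C9-H8 forms and C3-C8 forms, while C8-H8 breaks and C9-C3 breaks. What are you looking at on the left of the arrow? One molecule, `C/N=[CH:8]/N`, is a formamidine. Its carbon C8 bears H8, has a double bond to a nitrogen that carries a methyl group, and has a single bond to an amino nitrogen. The other molecule, `C[C:9](C)(C)[CH:3]=O`, is pivalaldehyde, an aldehyde with a tert-butyl group on its formyl carbon. That formyl carbon is C3, which bears one hydrogen of its own and a double bond to oxygen. Its neighbour C9 is the quaternary carbon of the tert-butyl group, with three methyl groups and C3 as its four substituents.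

What do you get on the right? The molecule `C[CH:9](C)C` is isobutane, and what is new in it is the former H8 on C9, beside the three methyl groups. The molecule `C/N=[C:8](/N)[CH:3]=O` is an amidine with a formyl group on its carbon: C8 now bears C3 beside its two nitrogens. And which atoms take part at the saddle point? There the reacting atoms form a ring of four atoms, running through C8, H8, C9 and C3.

Geometries from B3LYP-D3(BJ)/def2-SVP; on them electronic energies in the gas phase, barriers from the separated molecules. This step's barrier reads 84.9 kcal/mol at B3LYP/def2-SVP and 77.5 kcal/mol at B3LYP-D3(BJ)/def2-SVP, a move by -7.4 kcal/mol. The 86 steps of its class computed alike show -5.7 kcal/mol in the median for that change, eight of ten between -6.9 kcal/mol and -4.4 kcal/mol: this step lies under the lower end of that span. What carries over to a next step computed alike is the barrier at B3LYP/def2-SVP plus the class's median, with an allowance of 1.3 kcal/mol, as an estimate of the barrier at B3LYP-D3(BJ)/def2-SVP: in the class itself that held for eight of ten or more of the steps. Two distances for this step: 7.4 kcal/mol between its barriers at B3LYP/def2-SVP and at B3LYP-D3(BJ)/def2-SVP as they stand, 1.7 kcal/mol once the median is added (79.2 kcal/mol): the latter is outside the allowance. This step is itself among the 86 steps counted.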